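On seeing `C([CH2:9][Br:5])CC[N:6](Cc1ccncc1)CCN1CCN(CC1)c1nc(N)n[nH]1>>c1cnccc1C[N+:6]1(CCN2CCN(CC2)c2nc(n[nH]2)N)[CH2:9]CCC1.[Br-:5]`, the forecaster thought first of the lone pair on N6 and of backside attack at C9.

The reaction is a cyclisation in which an amine displaces bromide from its own chain.

In the reactant, N6 is a neutral tertiary amine that carries the pyridylmethyl group, a chain running toward the piperazine ring, and a butyl chain. C9 is the terminal carbon of that butyl chain and bears Br5. The product has a five-membered ring around a positively charged nitrogen, and a bromide ion stands beside it. N6-C9 forms and C9-Br5 breaks in the same step.

The forecaster reasoned that a neutral molecule would here give a quaternary ammonium centre and a bromide ion. The forecaster reasoned that nothing in the gas phase would ease this charge separation. It expected a late transition state with the carbon-bromine bond strongly stretched and the new nitrogen-carbon bond clearly developed. The forecaster judged the ring closure entropically cheap and the five-membered ring favourable. It thought that N6 should be a fairly good nucleophile. It also expected the large, polarisable molecule to stabilise the developing ion pair. The forecaster reasoned that these features would lower the cost compared with an intermolecular case. Bromide, it argued, should be a good leaving group. The forecaster concluded with one figure for the barrier and one length for each of the two changing bonds.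

Both energies and geometries were obtained with OrbMol v2, a neural network potential. Counting starts at the path's first minimum, with gas-phase free energy (low modes treated after Grimme, at 298 K and 1 atm).

For this ring closure the computation finds a barrier that comes to 25.6 kcal/mol. The blind forecast of 22.0 kcal/mol for the barrier came out 3.6 kcal/mol too low. The calculation also assigns the step a reaction energy that comes to -2.5 kcal/mol from start to end of the path, the products staying together as an ion pair. The barrier rests on a single starting conformer.

Now the two bonds at the saddle point. The Wiberg bond orders were computed with GFN2-xTB. The transition state carries a bond order of 0.31 for N6-C9 at the transition state and a bond order of 0.55 for C9-Br5.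

The breaking bond shows a C9-Br5 length of 1.96 Å at the path's start and C9-Br5 measuring 2.51 Å at the saddle point. The guess of 2.50 Å for C9-Br5 came out 0.01 Å too short.

For the new bond the optimised structures have N6-C9 measuring 1.51 Å at the product end of the path and N6-C9 measuring 2.08 Å at the saddle point. The guess of 2.05 Å for N6-C9 lay 0.03 Å too short. The potential approximates ωB97M-V with def2-TZVPD.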